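The question: what number is "the barrier" of the step `O=[C:3]([N:2]=[N+:8]=[N-:1])[C:7]1(c2cccc(Cl)c2)CC1>>[N:1]#[N:8].O=[C:3]=[N:2][C:7]1(c2cccc(Cl)c2)CC1`, given that one saddle point can be quoted in several ways?

The bonds come first. C7-N2 forms, and C7-C3 and N2-N8 break. C3-N2 rises to a double bond and N8-N1 rises to a triple bond. So C7, which carries the chlorophenyl ring and two methylene carbons, passes from carbon C3 to nitrogen N2, while N8 and N1 leave as dinitrogen. The oxygen stays on C3. The three-membered ring and the chlorophenyl ring stay intact. The step drawn here, read from left to right, is a Curtius rearrangement.

Three questions are open. How high does the saddle point stand above the reactant? How does that height change from one kind of energy to the next? And how does it change when the same geometries are taken to other levels?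

Barriers are counted from the reactant at its lowest located minimum; unless something else is named they are given in electronic energy, in the gas phase, at ωB97M-V/def2-TZVP//B3LYP-D3(BJ)/def2-SVP. For this step the calculation finds a barrier in electronic energy above the reactant at its lowest located minimum at ωB97M-V/def2-TZVP//B3LYP-D3(BJ)/def2-SVP in the gas phase that comes to 30.6 kcal/mol.

That is the start of a ladder of kinds of energy. The first rung carries a barrier in electronic energy with zero-point energy above the reactant at its lowest located minimum at ωB97M-V/def2-TZVP//B3LYP-D3(BJ)/def2-SVP in the gas phase that comes to 27.5 kcal/mol. The next rung holds a barrier in enthalpy above the reactant at its lowest located minimum at ωB97M-V/def2-TZVP//B3LYP-D3(BJ)/def2-SVP in the gas phase that comes to 28.0 kcal/mol. Then comes a barrier in free energy (harmonic, 1 atm) above the reactant at its lowest located minimum at ωB97M-V/def2-TZVP//B3LYP-D3(BJ)/def2-SVP in the gas phase that comes to 27.0 kcal/mol.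

In the treatment of low modes after Grimme, the entropy of each vibration lies between that of a harmonic oscillator and that of a free rotor, the softer the vibration the closer to the rotor, while zero-point energy and enthalpy stay harmonic. This treatment yields a barrier in free energy (low modes after Grimme, 1 atm) above the reactant at its lowest located minimum at ωB97M-V/def2-TZVP//B3LYP-D3(BJ)/def2-SVP in the gas phase that comes to 27.0 kcal/mol.

What of the standard state? The harmonic treatment then yields a barrier in free energy (harmonic, 1 M) above the reactant at its lowest located minimum at ωB97M-V/def2-TZVP//B3LYP-D3(BJ)/def2-SVP in the gas phase that comes to 27.0 kcal/mol. The treatment after Grimme yields a barrier in free energy (low modes after Grimme, 1 M) above the reactant at its lowest located minimum at ωB97M-V/def2-TZVP//B3LYP-D3(BJ)/def2-SVP in the gas phase that comes to 27.0 kcal/mol.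

The same ladder can also be read at the level on which the geometries were optimised. Going from electronic energy to electronic energy with zero-point energy at B3LYP-D3(BJ)/def2-SVP in the gas phase lowers the barrier, counted from the reactant at its lowest located minimum, by 3.0 kcal/mol. Going from electronic energy to enthalpy at B3LYP-D3(BJ)/def2-SVP in the gas phase lowers the barrier, counted from the reactant at its lowest located minimum, by 2.5 kcal/mol. Going from electronic energy to free energy (harmonic, 1 atm) at B3LYP-D3(BJ)/def2-SVP in the gas phase lowers the barrier, counted from the reactant at its lowest located minimum, by 3.6 kcal/mol.

What now of the level? The geometries stay as they are, and only the energy on them is taken anew. On the geometries optimised at B3LYP-D3(BJ)/def2-SVP, the saddle point's and those of the minima on both sides, the barrier in electronic energy above the reactant at its lowest located minimum in the gas phase comes to 38.3 kcal/mol at B3LYP-D3(BJ)/def2-SVP, 41.1 kcal/mol at ωB97X-D/def2-SVP, 35.5 kcal/mol at ωB97X-D/def2-TZVP and 30.6 kcal/mol at ωB97M-V/def2-TZVP. Each of the two middle entries can also be held against the first. Set against B3LYP-D3(BJ)/def2-SVP, ωB97X-D/def2-SVP//B3LYP-D3(BJ)/def2-SVP raises the barrier, counted from the reactant at its lowest located minimum, by 2.9 kcal/mol, both in electronic energy in the gas phase. Set against B3LYP-D3(BJ)/def2-SVP, ωB97X-D/def2-TZVP//B3LYP-D3(BJ)/def2-SVP lowers the barrier, counted from the reactant at its lowest located minimum, by 2.8 kcal/mol, both in electronic energy in the gas phase.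

Where does the step lead? Past the saddle point lie dinitrogen and the product with its C3-N2 double bond. The step has a -44.7 kcal/mol reaction energy in electronic energy between the minima at the two ends of the path at B3LYP-D3(BJ)/def2-SVP in the gas phase. It also has a -52.8 kcal/mol reaction energy in electronic energy between the minima at the two ends of the path at ωB97M-V/def2-TZVP//B3LYP-D3(BJ)/def2-SVP in the gas phase.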